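Start with the groups that sit on and next to the reacting atoms, and read them off the drawing: `C=C[N:8]=[N+:7]=[N-:5].C[C:6]([N+](=O)[O-])=[CH2:1]>>C=C[N:8]1[N:7]=[N:5][C@@:6](C)([N+](=O)[O-])[CH2:1]1`. As drawn, from left to right, this step is a 1,3-dipolar cycloaddition of an azide to an alkene.

What sits on the azide? Its three nitrogens form a chain, N8, N7, N5. N8, at one end, carries a vinyl group, and that group is drawn unchanged on both sides of the arrow. N7, in the middle, bears a formal plus charge. N5, at the other end, bears a formal minus charge and has no other neighbour.

And the alkene? Its double bond joins C1 to C6. C1 is a methylene end with two hydrogens and no substituent. C6 carries a methyl group and a nitro group, so one alkene carbon is bare of groups and the other holds both.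

Which atoms pair up? Read the labels across the arrow. N8 bonds to C1: the nitrogen with the vinyl group takes the methylene end. N5 bonds to C6: the terminal nitrogen takes the carbon with the methyl and nitro groups. So two bonds form, N8-C1 and N5-C6, and C1-C6 and N7-N8 each drop to a single bond. No bond is drawn as broken.

What is new in the product? You now have a five-membered ring of N8, N7, N5, C6 and C1. C6 has four different neighbours, the methyl carbon, the nitro nitrogen, N5 and C1, and it is drawn as a stereocentre with a defined configuration. The formal charges on N7 and N5 are gone. The nitro group keeps its charges.

Electronic energies in the gas phase, barriers from the separated molecules; both levels on geometries from B3LYP-D3(BJ)/def2-SVP. +5.9 kcal/mol: by so much this step's barrier moves from B3LYP-D3(BJ)/def2-SVP, 12.1 kcal/mol, to ωB97M-V/def2-TZVP, 18.0 kcal/mol. Over 443 steps of the class, computed alike, that change has a median of +6.3 kcal/mol; its middle eight tenths run from +5.4 kcal/mol to +7.2 kcal/mol: this step lies inside that span. The barrier at B3LYP-D3(BJ)/def2-SVP with the class's median added came within 0.9 kcal/mol of the barrier at ωB97M-V/def2-TZVP in eight of ten or more of these steps: allow for as much on a next step of the class. For this step the sum is 18.4 kcal/mol and the barrier at ωB97M-V/def2-TZVP 18.0 kcal/mol: 0.4 kcal/mol apart, within the allowance.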